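The step as drawn is `COC(=O)[N-:3][N+:9](C)=[CH2:8].c1coc([C:5]#[CH:7])n1>>COC(=O)[N:3]1[N:9](C)[CH2:8][C:5](c2ncco2)=[CH:7]1`. On the left, N3 carries the negative charge and a methoxycarbonyl group, N9 carries the positive charge and a methyl group, and C8 is a methylene end doubly bonded to N9. In the alkyne, C5 carries an oxazole ring, joined through the ring carbon that lies between oxygen and nitrogen, and C7 is the terminal carbon with its hydrogen.

Two bonds form: C8-C5 and N3-C7. C8-N9 drops to a single bond, and C5-C7 goes from a triple to a double bond as drawn. The drawn product holds a new five-membered ring.

The step drawn here, read from left to right, is a 1,3-dipolar cycloaddition of an azomethine imine to an alkyne.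

How high is the barrier of this step, and what does that one word stand for? Does its number stay put as further terms join the electronic energy?

For a start, energies are given in electronic energy at ωB97M-V/def2-TZVP//B3LYP-D3(BJ)/def2-SVP in the gas phase and a barrier is counted from the separated molecules, unless something else is named. The saddle point comes with a barrier of 3.8 kcal/mol at ωB97M-V/def2-TZVP//B3LYP-D3(BJ)/def2-SVP in the gas phase, in electronic energy, above the separated molecules.

The vibrations enter next. With the zero-point term in place, the step has a barrier of 4.7 kcal/mol at ωB97M-V/def2-TZVP//B3LYP-D3(BJ)/def2-SVP in the gas phase, in electronic energy with zero-point energy, above the separated molecules. The barrier, counted from the separated molecules, moves by 0.9 kcal/mol when electronic energy with zero-point energy takes the place of electronic energy at B3LYP-D3(BJ)/def2-SVP in the gas phase: the two values count as about the same.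

What does enthalpy make of the same saddle point? The step shows a barrier of 4.5 kcal/mol at ωB97M-V/def2-TZVP//B3LYP-D3(BJ)/def2-SVP in the gas phase, in enthalpy, above the separated molecules. The barrier, counted from the separated molecules, moves by 0.7 kcal/mol when enthalpy takes the place of electronic energy at B3LYP-D3(BJ)/def2-SVP in the gas phase: the two values count as about the same.

Free energy is the next kind to ask about. Here the step has a barrier of 17.2 kcal/mol at ωB97M-V/def2-TZVP//B3LYP-D3(BJ)/def2-SVP in the gas phase, in free energy (harmonic, 1 atm), above the separated molecules. The barrier, counted from the separated molecules, rises by 13.4 kcal/mol when free energy (harmonic, 1 atm) takes the place of electronic energy at B3LYP-D3(BJ)/def2-SVP in the gas phase.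

That number treats every low mode as harmonic. What stands once the low modes are handled after Grimme? The saddle point then carries a barrier of 18.2 kcal/mol at ωB97M-V/def2-TZVP//B3LYP-D3(BJ)/def2-SVP in the gas phase, in free energy (low modes after Grimme, 1 atm), above the separated molecules. The barrier, counted from the separated molecules, rises by 14.4 kcal/mol when free energy (low modes after Grimme, 1 atm) takes the place of electronic energy at B3LYP-D3(BJ)/def2-SVP in the gas phase.

One choice remains open. The standard state of a free energy names the pressure or concentration at which each species is taken to stand, and for dissolved molecules that is a fixed molar concentration.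

On that footing the harmonic treatment yields a barrier of 15.3 kcal/mol at ωB97M-V/def2-TZVP//B3LYP-D3(BJ)/def2-SVP in the gas phase, in free energy (harmonic, 1 M), above the separated molecules. The barrier, counted from the separated molecules, rises by 11.5 kcal/mol when free energy (harmonic, 1 M) takes the place of electronic energy at B3LYP-D3(BJ)/def2-SVP in the gas phase. The treatment after Grimme yields a barrier of 16.3 kcal/mol at ωB97M-V/def2-TZVP//B3LYP-D3(BJ)/def2-SVP in the gas phase, in free energy (low modes after Grimme, 1 M), above the separated molecules. The barrier, counted from the separated molecules, rises by 12.5 kcal/mol when free energy (low modes after Grimme, 1 M) takes the place of electronic energy at B3LYP-D3(BJ)/def2-SVP in the gas phase.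

Where does the step lead? The step has a -61.8 kcal/mol reaction energy at ωB97M-V/def2-TZVP//B3LYP-D3(BJ)/def2-SVP in the gas phase, in electronic energy, between the minima at the two ends of the path. The calculation gives a -61.9 kcal/mol reaction energy at B3LYP-D3(BJ)/def2-SVP in the gas phase, in electronic energy, between the minima at the two ends of the path.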